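Bonds to track in `[Br:9][C:1][Br:7].C1CC1[SiH3:4]>>C1CC1[SiH2:4][CH:1]([Br:9])[Br:7]`: C1-Si4 and C1-H4 form, Si4-H4 breaks. The step drawn here, read from left to right, is an insertion of a singlet carbene into the Si-H bond of a hydrosilane. Partner A is `[Br:9][C:1][Br:7]`, which bears C1, Br7 and Br9, and partner B is `[SiH3:4]C1CC1`, which bears Si4 and H4. On the left C1 carries only Br7 and Br9; on the right it bears Br7, Br9, Si4 and H4. So H4 has to cross from Si4 to C1, and Si4 takes on C1 as a neighbour. Partner B also holds a three-membered carbon ring, drawn alike on both sides, and the reaction leaves it alone. Open points for these notes: does the hydrogen cross in the same event that joins carbon to silicon, or is there an intermediate on the way? Which partner gives electrons? What does it cost to bend each one into shape? How high is the barrier, and where does the step end?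

Taking the intermediate question now, the path runs in one stage. The saddle point on that path has a single imaginary frequency of 279i cm-1. What moves in that mode? Of the stretching of the three forming and breaking bonds in the imaginary mode, C1-H4 makes up 85%. The optimised structure there shows lengths of 2.40 Å for C1-Si4 and 1.88 Å for C1-H4 and 1.54 Å for Si4-H4 at the transition state. For scale, the two ends of the path have Si4-H4 at 1.49 Å at the reactant end of the path, then C1-Si4 at 1.91 Å at the product end of the path and C1-H4 at 1.10 Å.

By bond order is meant the Wiberg bond order in the IAO basis, by charge the IAO charge, at B3LYP-D3(BJ)/def2-SVP. How far has each bond come in those terms? The bond order of C1-Si4 at the transition state, 0.29, and that of C1-H4, 0.24, are about the same. Across from them stands a bond order of 0.69 for Si4-H4 at the transition state. The two bonds from C1 to bromine show a bond order of 1.21 for Br9-C1 and a bond order of 1.20 for C1-Br7. Si4-H4 and C1-H4 are about equally far along at the transition state. On average the three forming and breaking bonds stand at 27% of their change in bond order at the transition state, and this is an early transition state.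

Now the electrons: partner B has given up 0.14 e of charge at the transition state, and partner A has taken up 0.14 e of charge at the transition state.

On to energies. For these, the setting, unless another is named: electronic energy, ωB97M-V/def2-TZVP//B3LYP-D3(BJ)/def2-SVP, the gas phase, with a barrier measured from the complex of the two partners. Bending the partners comes next: the electronic distortion energy of partner B at B3LYP-D3(BJ)/def2-SVP in the gas phase, 2.9 kcal/mol, is larger than that of partner A, 0.1 kcal/mol. Against that cost stands an electronic interaction energy of -4.5 kcal/mol between the two distorted partners at the transition state at B3LYP-D3(BJ)/def2-SVP in the gas phase. How high is the climb in the end? The calculation gives a 3.6 kcal/mol barrier at ωB97M-V/def2-TZVP//B3LYP-D3(BJ)/def2-SVP in the gas phase, in electronic energy, above the complex of the two partners. The step finishes with a -82.6 kcal/mol reaction energy at ωB97M-V/def2-TZVP//B3LYP-D3(BJ)/def2-SVP in the gas phase, in electronic energy, between the minima at the two ends of the path.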